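The 2-fluorophenyl member: `Fc1ccccc1[C:1]1=[C:9](C(F)(F)F)[C@@H:2]2CC[C@H:8]1[C:7]2=[O:4]>>[O+:4]#[C-:7].Fc1ccccc1[C:1]1=[CH:8]CC[CH:2]=[C:9]1C(F)(F)F`. The 3-fluorophenyl member: `Fc1cccc([C:1]2=[C:9](C(F)(F)F)[C@@H:2]3CC[C@H:8]2[C:7]3=[O:4])c1>>[O+:4]#[C-:7].Fc1cccc([C:1]2=[CH:8]CC[CH:2]=[C:9]2C(F)(F)F)c1`. One class holds both reactions shown: taken from left to right as drawn, either one is a cheletropic loss of carbon monoxide from a cyclic ketone to a diene.

The single change between the two structures is where the fluorine stands on the phenyl ring: on the ring carbon beside the point of attachment in the 2-fluorophenyl member, and one ring carbon further along in the 3-fluorophenyl member. The left-hand side of each reaction is one molecule, a bridged bicyclic ketone with seven ring carbons. Its carbonyl carbon C7, double-bonded to O4, is a one-atom bridge between the bridgeheads C2 and C8. C1 and C9 form a two-carbon bridge between the same bridgeheads, with a double bond C1-C9. C1 carries the fluorophenyl ring and C9 the trifluoromethyl group. The right-hand side of each reaction is two molecules: carbon monoxide and a cyclohexadiene with a six-membered ring. In both members, C8-C7 and C2-C7 are gone. C7 and O4 make up the carbon monoxide, with C7-O4 drawn as a triple bond. In the new ring, C8-C1 and C9-C2 are double bonds that the left-hand side does not have, and C1-C9 drops to a single bond. On both sides the fluorophenyl ring sits directly on C1, an atom whose bonds change. The fluorine itself is further off: three bonds from C1 in the 2-fluorophenyl member, four bonds from C1 in the 3-fluorophenyl member.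

Structures are not part of the comparison: reactants and products are those of B3LYP-D3(BJ)/def2-SVP, and so are the harmonic frequencies; the level B3LYP-D3(BJ)/def2-SVP and the gas phase are common to the four reaction energies; two reaction energies within 1.0 kcal/mol of each other are too close to call; otherwise the more negative one is named as the lower; right-hand side less left-hand side, taken between the separate, relaxed molecules of the two sides: that is either member's reaction energy; the zero-point-corrected energy of a molecule is its electronic energy together with what its harmonic vibrations hold at absolute zero. The 2-fluorophenyl member has a reaction energy of 13.8 kcal/mol in electronic energy, the 3-fluorophenyl member one of 12.6 kcal/mol, so that the 3-fluorophenyl member lies 1.2 kcal/mol lower. For the reaction energy in the zero-point-corrected energy the calculation returns 9.6 kcal/mol for the 2-fluorophenyl member and 8.5 kcal/mol for the 3-fluorophenyl member; the difference comes to 1.1 kcal/mol, and the lower value belongs to the 3-fluorophenyl member. On paper, the 3-fluorophenyl member's reaction forwards and the 2-fluorophenyl member's backwards add up to an exchange, whose energy is the 3-fluorophenyl member's reaction energy less the 2-fluorophenyl member's. As the kind of energy changes, the 2-fluorophenyl member's reaction energy shifts by -4.2 kcal/mol, the 3-fluorophenyl member's by -4.1 kcal/mol; the difference reads -1.2 kcal/mol in electronic energy and -1.1 kcal/mol in the zero-point-corrected energy and so changes by 0.1 kcal/mol. For this class the count runs over 320 pairs, which draw on 264 reactions: 0.1 kcal/mol is the median size of a difference's change, 4.1 kcal/mol that of a reaction energy's shift; in eight pairs out of ten the change is 0.3 kcal/mol or less; of 192 pairs with a lower member in electronic energy, that member is still the lower in the zero-point-corrected energy in 178, the other one in none, and the call is too close in 14; this pair is part of that count. For one more pair from the class, the difference in electronic energy is kept as the estimate in the zero-point-corrected energy, with 0.3 kcal/mol either way covering eight cases out of ten; the ranking is kept in 178 of 192 ranked pairs; the 0.1 kcal/mol of a difference compares with 4.1 kcal/mol for a reaction energy on its own: at least double; agreement between the two settings is counted; the accuracy of the harmonic treatment is a separate matter. This pair's own difference changes by 0.1 kcal/mol between the two settings, within the rule's 0.3 kcal/mol; in electronic energy as in the zero-point-corrected energy, the lower reaction energy belongs to the 3-fluorophenyl member.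

How often such an estimate holds was counted on some computed cases of the class; for further cases it may hold less often.

B3LYP-D3(BJ)/def2-SVP puts the electronic reaction energies too high: on the same geometries ωB97M-V/def2-TZVP gives +9.3 kcal/mol for the 2-fluorophenyl member and +8.1 kcal/mol for the 3-fluorophenyl member.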